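We start from the reaction as drawn: `C#[C:8]/[C:2](=[N:5]/N)[NH2:6]>>C#[C:8][N:5](N)[C-:2]=[NH2+:6]`. Of the atoms at the reacting centre, is it the central amidrazone carbon, the one that holds the ethynyl group, the amino group and the imine nitrogen, whose charge turns negative by the largest amount on the way to the transition state? On the left we have an ethynyl group on a carbon that also bears an amino group and a double bond to a hydrazone nitrogen. On the right the ethynyl group sits on that nitrogen. N5-C8 forms and C2-C8 breaks.

Atom by atom, the IAO charge, at B3LYP-D3(BJ)/def2-SVP, in e at the reactant end of the path, then at the transition state, then at the product end: N6 -0.51, -0.43, -0.39; C2 0.19, 0.09, -0.11; C8 -0.03, 0.02, 0.06; N5 -0.22, -0.09, -0.03.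

C2 is the carbon that the ethynyl group leaves, drawn on the product side with a formal negative charge next to an iminium nitrogen, and among the labelled atoms C2 has become more negative by 0.10 e on the way to the transition state, more than any other. N5 is the imine nitrogen, which also carries the terminal amino group of the hydrazone, and on the way to the transition state N5 has become more positive by 0.13 e: the largest such shift among the labelled atoms. By the transition state about half of the shift in charge on the labelled atoms has taken place.

Once more in the order reactant end of the path, transition state, product end, the bonds that change have these Wiberg orders (IAO basis, at B3LYP-D3(BJ)/def2-SVP): N5-C8 0.02, 0.77, 1.13; C2-C8 1.09, 0.72, 0.01; C2-N6 1.10, 1.34, 1.51; C2-N5 1.66, 1.26, 1.26.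

C8 is the inner alkyne carbon, bonded to C2 on the left of the drawing and to N5 on the right; in the calculation, among the bonds that form or break the one furthest along at the transition state is N5-C8, which forms, at 68% of its change in bond order; the one least far along is C2-C8, which breaks, at 34%. Reactant end of the path, transition state, product end: in that order, the sum of the Wiberg orders of the changing bonds that end at one atom: C2 (C2-C8, C2-N6 and C2-N5): 3.85, 3.32, 2.78, the transition state's neither the lowest nor the highest of the three by as much as 0.10; N5 (N5-C8 and C2-N5): 1.68, 2.03, 2.39, the transition state's neither the lowest nor the highest of the three by as much as 0.10.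

For the migration of the ethynyl group from C2 to N5 the calculation gives a 76.3 kcal/mol barrier in electronic energy above the minimum at the reactant end of the path at ωB97M-V/def2-TZVP//B3LYP-D3(BJ)/def2-SVP in the gas phase.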